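On seeing `c1cc([C:3](=[O:8])[CH2:1][B:5]2OCCCO2)co1>>c1cc([C:3]([O:8][B:5]2OCCCO2)=[CH2:1])co1`, the forecaster thought of one boron atom passing across a carbonyl unit.

As drawn, from left to right, this step is a 1,3-shift of boron from carbon to oxygen in an alpha-boryl ketone.

Read the drawing with me before we go on, because everything that follows starts from it. On the left, C1 is a carbon bonded to B5 and to C3. C3 is the carbonyl carbon, and it carries O8 and the furan ring. B5 also carries the two oxygens of a six-membered ring. On the right, B5 is bonded to O8, and C1 is a methylene end doubly bonded to C3. The furan ring stands on C3 on both sides, and the six-membered ring at boron is drawn alike on both sides. So what has to change? B5-O8 forms and B5-C1 breaks. C1-C3 rises to a double bond, and C3-O8 drops to a single bond. You can read all of that off the drawing, with no computer in the room.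

Now put yourself in the forecaster's place. What would you picture at the top of the path? The forecaster pictured a ring through B5, C1, C3 and O8 at the transition state. C1 would pass from a tetrahedral carbon toward a planar alkene carbon.

How high should the barrier be? The forecaster reasoned that the two ring oxygens would feed lone-pair density into the empty orbital on boron. That should blunt the Lewis acidity of B5. The carbonyl oxygen would then be a weaker partner at the outset, and the barrier should be raised by it. The forecaster guessed a height for the barrier from this line of thought.

And the look of the transition state? The forecaster expected the old boron-carbon bond to be stretched beyond its normal length and still unsevered. It expected the boron-oxygen bond to be formed to a comparable degree. The forecaster concluded that making and breaking would be balanced, and that the transition state would be central. It guessed a length for each of the two bonds from that picture.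

Now turn to the calculation, and take the height of the barrier. What follows is electronic energy at ωB97M-V/def2-TZVP on geometries from B3LYP-D3(BJ)/def2-SVP in the gas phase, with each barrier counted from the minimum at the reactant end of the path, wherever nothing else is named.

How far does a continuum medium move the barrier? The barrier, counted from the reactant at its lowest located minimum, moves by 0.4 kcal/mol on the way from the gas phase into the SMD (solvation model based on density) continuum model of acetonitrile, at B3LYP-D3(BJ)/def2-SVP, in electronic energy: the two values count as about the same. Try the same question once more: the barrier, counted from the reactant at its lowest located minimum, moves by 0.4 kcal/mol on the way from the gas phase into the SMD (solvation model based on density) continuum model of toluene, at B3LYP-D3(BJ)/def2-SVP, in electronic energy: the two values count as about the same.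

And how do the methods spread? In the calculation, with the saddle point and the minima on both sides kept as optimised at B3LYP-D3(BJ)/def2-SVP, the barrier in electronic energy above the minimum at the reactant end of the path in the gas phase comes to 25.8 kcal/mol at B3LYP-D3(BJ)/def2-SVP, 26.2 kcal/mol at B3LYP/6-31G(d), 23.7 kcal/mol at M06-2X/6-31G(d), 27.6 kcal/mol at ωB97X-D/6-311+G(d,p) and 24.5 kcal/mol at ωB97M-V/def2-TZVP. The blind forecast of 28.0 kcal/mol for the barrier in electronic energy above the minimum at the reactant end of the path at ωB97M-V/def2-TZVP//B3LYP-D3(BJ)/def2-SVP in the gas phase lies 3.5 kcal/mol over the calculated value.

How do the two ends of the path compare? The step comes with a reaction energy of -9.4 kcal/mol between the minima at the two ends of the path, in electronic energy at ωB97M-V/def2-TZVP//B3LYP-D3(BJ)/def2-SVP in the gas phase.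

Now for the structure at the top, beginning with the bond that breaks. The optimised structure has a B5-C1 distance of 1.58 Å at the reactant end of the path and a B5-C1 distance of 1.81 Å at the transition state. The forecast of 1.95 Å for B5-C1 is 0.14 Å longer than the calculated value and counts as a hit.

Next comes the bond that forms. Here you find a B5-O8 distance of 1.37 Å at the product end of the path and a B5-O8 distance of 1.58 Å at the transition state. The forecast of 1.85 Å for B5-O8 is 0.27 Å longer than the calculated value.

How far has each bond come, and what do the atoms carry on the way? The bond orders are of Wiberg's kind, in the IAO basis and the charges are IAO charges, at B3LYP-D3(BJ)/def2-SVP. Take the charges atom by atom, and keep each pair together as you read. The oxygen appears as O8 with a charge of -0.43 e at the reactant end of the path and O8 with a charge of -0.35 e at the transition state. Boron appears as B5 with a charge of 0.49 e at the reactant end of the path and B5 with a charge of 0.53 e at the transition state. The carbon end appears as C1 with a charge of -0.45 e at the reactant end of the path and C1 with a charge of -0.49 e at the transition state.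

Now the bond orders. For the bonds being made and broken, you have a B5-O8 bond order of 0.65 and a B5-C1 bond order of 0.61. In the frame beside them, you have a C1-C3 bond order of 1.20 and a C3-O8 bond order of 1.37.

What do those orders come to as progress? B5-O8 has made 60% of its change in bond order, and B5-C1 has made 36% of its change in bond order. At the transition state, B5-O8 is further along than B5-C1, with a synchronicity of 0.74 at the transition state. By this measure, making and breaking are less balanced than the forecaster expected, with making ahead. The two forming and breaking bonds have made 48% of their change in bond order on average at the transition state. The blind forecast that the transition state would be central holds: the transition state is central.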